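The forecaster saw the two drawn structures, the list of bonds that change, the method and the medium. It saw no energy, no length and no bond order from the calculation. The starting molecule is `C[C:2](=[N+:9]=[N-:7])/[C:1](N)=[CH:6]/O`, an open chain. C2 bears a methyl group and the diazo unit made of N9 and the terminal N7. C1 bears an amino group, and C6 carries a hydroxyl group and one hydrogen. The product is `C[C:2]1=[C:1](N)[CH:6](O)[N:7]=[N:9]1`, a five-membered ring.

What has to happen can be read off these drawings. The chain runs from N7 through N9, C2 and C1 out to C6, and its two ends join: C6-N7 forms. No bond is marked as breaking. C6-C1 and C2-N9 drop to single bonds, while C1-C2 rises to a double bond. The link between the two nitrogen atoms is a double bond in both drawings and ends up inside the ring.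

How high would the climb be? The forecaster reasoned that ring closures of this kind should be easy, since the diazo carbon was thought to carry negative charge that could be passed along the chain. It reasoned that the amino and hydroxyl groups would enrich the C6 end and so help its approach to the terminal nitrogen. It thought that the same push would reach C2, that the diazo group would become a poorer partner for it, and that the starting material would be stabilised as well. The forecaster concluded that the two effects should roughly cancel, so it expected a barrier of the ordinary size for this class. The forecaster judged the methyl group to be a spectator.

Where on the path would the saddle point lie? The forecaster pictured a closure with its transition state roughly midway. The new bond would then be partly made but still long, and the bond between the nitrogens would be only partly shifted. Its final guess was a central transition state with a matching length for the new bond.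

Now the geometry from the calculation. The path has a single stage, and the saddle point has a single imaginary frequency of 315i cm-1. The optimised structure there has C6-N7 measuring 2.32 Å at the transition state, against C6-N7 measuring 1.47 Å at the product end of the path. On this distance, the blind forecast of 2.15 Å for C6-N7 at the transition state was 0.17 Å too short.

The next question is how far the bonds have changed at that point. A convention comes with it: by bond order is meant the Wiberg bond order in the IAO basis, by charge the IAO charge, at B3LYP-D3(BJ)/def2-SVP. The saddle point shows a C6-N7 bond order of 0.35 at the transition state and an N7-N9 bond order of 2.06. Along the carbon chain it has a C6-C1 bond order of 1.33 and a C1-C2 bond order of 1.26. For the new bond, C6-N7 has covered 32% of the way to its product bond order. The blind forecast that the transition state would be central does not hold: this is an early transition state.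

What remains is the energy. For what follows, barriers are counted from the minimum at the reactant end of the path; unless something else is named they are given in electronic energy, in the gas phase, at ωB97M-V/def2-TZVP//B3LYP-D3(BJ)/def2-SVP. Ring closure comes with a -18.1 kcal/mol reaction energy in electronic energy between the minima at the two ends of the path at ωB97M-V/def2-TZVP//B3LYP-D3(BJ)/def2-SVP in the gas phase. The climb to the saddle point comes out as a barrier of 19.7 kcal/mol in electronic energy above the minimum at the reactant end of the path at ωB97M-V/def2-TZVP//B3LYP-D3(BJ)/def2-SVP in the gas phase. As to its height, the blind forecast of 17.0 kcal/mol for the barrier in electronic energy above the minimum at the reactant end of the path at ωB97M-V/def2-TZVP//B3LYP-D3(BJ)/def2-SVP in the gas phase was 2.7 kcal/mol too low.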